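`[Cl:2][C:7][Cl:6].O=C(C[C:1]#[CH:5])C(F)(F)F>>O=C(C[C:1]1=[CH:5][C:7]1([Cl:2])[Cl:6])C(F)(F)F`

`[Cl:2][C:7][Cl:6].FC[C:1]#[CH:5]>>FC[C:1]1=[CH:5][C:7]1([Cl:2])[Cl:6]`

The pair shown is made of two reactions of a single class: from left to right as drawn, an addition of a singlet carbene to an alkyne (a cyclopropene forms) each time.

The single change between the two structures is one group: the trifluoroacetyl member carries a trifluoroacetyl group where the fluoro member carries a fluorine atom. Each left-hand side holds two molecules. One, in both members, is a carbene: carbon C7 with chlorines Cl2 and Cl6 on it and nothing else. The other is a terminal alkyne with a triple bond between C1 and C5; C5 ends the chain with its hydrogen, and C1 is joined to a methylene carbon. That methylene carbon holds the changed group. Each right-hand side holds one molecule, built on a ring of three carbons. The ring atoms are C1, C5 and C7. Two bonds are new on the right-hand side: C7-C5 forms and C7-C1 forms, so C7 is joined to both ends of what was the alkyne. C5-C1 is drawn triple on the left-hand side and double on the right-hand side, inside the ring. No bond is gone. The changed group stands on none of C1, C5 and C7. On both sides of each reaction it sits on the methylene carbon next to C1, two bonds away from C1.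

Structures are not part of the comparison: reactants and products are the gas-phase ones in both media; either member's reaction energy is a difference between the separate, relaxed molecules of the two sides: right-hand side less left-hand side; the reaction energies compared are electronic ones, from the single level B3LYP-D3(BJ)/def2-SVP; a difference of 1.0 kcal/mol or less is too close to call; above that, the lower reaction energy is the more negative or less positive one.

For the reaction energy in the gas phase the calculation returns -73.0 kcal/mol for the trifluoroacetyl member and -72.1 kcal/mol for the fluoro member; with a difference of 0.9 kcal/mol no lower member is named.

The trifluoroacetyl member has a reaction energy of -72.8 kcal/mol in a conductor-like polarizable continuum model of acetonitrile, the fluoro member one of -71.4 kcal/mol; the difference comes to 1.4 kcal/mol, and the lower value belongs to the trifluoroacetyl member.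

The difference, the fluoro member's reaction energy less the trifluoroacetyl member's, is itself a reaction energy: that of a formal exchange, the fluoro member's reaction run forwards and the trifluoroacetyl member's run backwards.

The trifluoroacetyl member's reaction energy shifts by +0.2 kcal/mol between the gas phase and the conductor-like model of acetonitrile; the fluoro member's shifts by +0.7 kcal/mol; the difference reads +0.9 kcal/mol in the gas phase and +1.4 kcal/mol in the conductor-like model of acetonitrile and so changes by 0.5 kcal/mol.

Within the class (177 counted pairs from 135 reactions), a reaction energy shifts by 0.4 kcal/mol in the median, a difference by 0.3 kcal/mol (sizes only); eight in ten differences change by 0.7 kcal/mol at most; of 79 pairs with a lower member in the gas phase, that member is still the lower in the conductor-like model of acetonitrile in 67, the other one in none, and the call is too close in 12; this pair was itself counted.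

If a further pair from the class is to be judged, no correction is applied: the difference in the gas phase is taken over in the conductor-like model of acetonitrile, and eight times out of ten that misses by 0.7 kcal/mol or less; the lower member stays the lower in 67 of 79 pairs that can be ranked; for a single reaction energy the median shift is 0.4 kcal/mol, above the difference's 0.3 kcal/mol yet under two times that; whether the continuum model is right in itself, these counts do not say.

Carried over unchanged, this pair's difference would be off by 0.5 kcal/mol, within the 0.7 kcal/mol allowed; the call is too close in the gas phase; in the conductor-like model of acetonitrile the lower reaction energy belongs to the trifluoroacetyl member.

How often such an estimate holds was counted on some computed cases of the class; for further cases it may hold less often.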